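The question is how the two orientations of `N#CC#[N+][O-]` across `C=C(CO)C(=O)OC` compare in their barriers and in their transition states.

In the nitrile oxide `N#C[C:7]#[N+:3][O-:6]`, C7 carries the cyano group and is joined to N3, and N3 carries O6. In the alkene `COC(=O)[C:1](CO)=[CH2:4]`, C1 carries the ester group and the hydroxymethyl group, while C4 at the other end of the double bond is a bare methylene. The dipole offers C7 and O6 as its two ends, the alkene offers C1 and C4, and there are two ways of joining them.

On the substituted carbon at oxygen path, C7-C4 and O6-C1 form: `N#C[C:7]#[N+:3][O-:6].COC(=O)[C:1](CO)=[CH2:4]>>COC(=O)[C@@:1]1(CO)[O:6][N:3]=[C:7](C#N)[CH2:4]1`. C1 ends up bonded to O6 in the product `COC(=O)[C@:1]1(CO)[CH2:4][C:7](C#N)=[N:3][O:6]1`. On the substituted carbon at carbon path, C7-C1 and O6-C4 form: `N#C[C:7]#[N+:3][O-:6].COC(=O)[C:1](CO)=[CH2:4]>>COC(=O)[C@@:1]1(CO)[C:7](C#N)=[N:3][O:6][CH2:4]1`. Here C1 ends up bonded to C7 in the product `COC(=O)[C@:1]1(CO)[CH2:4][O:6][N:3]=[C:7]1C#N`. In each case C1-C4 drops to a single bond and N3-C7 drops from a triple to a double bond, and each product has a ring of five atoms with the ester group and the hydroxymethyl group still on C1. In each transition state the ester carbonyl group is s-trans to the reacting C1-C4 double bond.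

The forecaster reasoned that C7 would be the end with the more advanced bond at the transition state. It reasoned that a new bond from C7 to C1 would press the cyano-bearing carbon against the ester group and the hydroxymethyl group. The forecaster thought that the small oxygen end would tolerate those two groups at C1 better. The forecaster argued that the filled orbital of the alkene would have its largest lobe on C4 and that the empty orbital of the dipole would be largest on carbon. The forecaster expected that the substituted carbon at oxygen path would have the lower barrier.

Barriers are counted from the separated molecules; unless something else is named they are given in electronic energy, in the gas phase, at ωB97M-V/def2-TZVP//B3LYP-D3(BJ)/def2-SVP. On the two barriers, the blind forecast that the substituted carbon at oxygen path would have the lower barrier does not hold: the barrier in electronic energy above the separated molecules at ωB97M-V/def2-TZVP//B3LYP-D3(BJ)/def2-SVP in the gas phase on the substituted carbon at carbon path, 11.2 kcal/mol, and that on the substituted carbon at oxygen path, 10.6 kcal/mol, are about the same.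

Set side by side, the barrier in electronic energy above the separated molecules at ωB97M-V/def2-TZVP//B3LYP-D3(BJ)/def2-SVP in the gas phase of the substituted carbon at oxygen path and that of the substituted carbon at carbon path lie 0.6 kcal/mol apart, which counts as about the same. On the regiochemistry, the substituted carbon at oxygen path and the substituted carbon at carbon path lie too close to name a winner.

What remains is how the two transition states differ in structure. Bond orders are Wiberg bond orders in the IAO basis and charges are IAO charges, at B3LYP-D3(BJ)/def2-SVP. The transition state is early in both paths. On how far the new bonds have come, the mean share of their change in bond order that the two forming bonds have made at the transition state of the substituted carbon at oxygen path, 23%, is smaller than that at the transition state of the substituted carbon at carbon path, 29%. For the balance between the two forming bonds, the synchronicity at the transition state of the substituted carbon at carbon path, 0.97, is larger than that at the transition state of the substituted carbon at oxygen path, 0.75. O6-C4 and C7-C1 are about equally far along at the transition state of the substituted carbon at carbon path.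

The charges are the next question. The two paths are about the same in the charge on C7 and the charge on O6, all at the transition state. The alkene carbons are where the two paths differ. At these two atoms the calculation places C4 with a charge of -0.27 e at the transition state of the substituted carbon at oxygen path and C1 with a charge of -0.02 e. The other orientation brings C4 with a charge of -0.21 e at the transition state of the substituted carbon at carbon path and C1 with a charge of -0.07 e.

Beyond the transition states lie the two products named above. The reaction energy in electronic energy between the separate, relaxed molecules of the two sides at ωB97M-V/def2-TZVP//B3LYP-D3(BJ)/def2-SVP in the gas phase on the substituted carbon at carbon path, -50.2 kcal/mol, is higher than that on the substituted carbon at oxygen path, -52.3 kcal/mol.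

One further pair of barriers completes the answer: the barrier in electronic energy above the separated molecules at B3LYP-D3(BJ)/def2-SVP in the gas phase on the substituted carbon at carbon path, 6.8 kcal/mol, and that on the substituted carbon at oxygen path, 6.9 kcal/mol, are about the same.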